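Both reactions start from the same ring diene, `C[C:8]1=[CH:6][CH:4]=[CH:3]C1`, which carries a methyl group on C8, one of its two diene ends. The partner is an aldehyde, `[O:2]=[CH:5]C(F)(F)F` in the trifluoromethyl member and `C[CH:5]=[O:2]` in the methyl member. The varied group therefore sits on C5, the carbonyl carbon, an atom that gains a bond. Two bonds form, C3-C5 and C8-O2, and in both reactions the reacting atoms make a ring of six on the exo path. C4-C6 rises to a double bond, while C3-C4, C6-C8 and C5-O2 each drops to a single bond.

The forecaster reasoned that anything lowering the empty orbital of the carbonyl partner would help the reaction. It reasoned that a methyl group would raise that orbital. The forecaster expected a trifluoromethyl group to bring it down by drawing electron density through the sigma framework. The forecaster concluded that the trifluoromethyl member would have the lower barrier, and it guessed a figure for the gap between the two.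

Energies are given in electronic energy at ωB97M-V/def2-TZVP//B3LYP-D3(BJ)/def2-SVP in the gas phase, unless something else is named, and a barrier is counted from the separated molecules. As to the two members, the blind forecast that the trifluoromethyl member would have the lower barrier holds: the barrier in electronic energy above the separated molecules at ωB97M-V/def2-TZVP//B3LYP-D3(BJ)/def2-SVP in the gas phase for the methyl member, 19.5 kcal/mol, is higher than that for the trifluoromethyl member, 8.6 kcal/mol. The blind forecast of 7.0 kcal/mol for the gap by which the trifluoromethyl member would lie below the other, both barriers taken in electronic energy above the separated molecules at ωB97M-V/def2-TZVP//B3LYP-D3(BJ)/def2-SVP in the gas phase, came out 3.9 kcal/mol too small. In the calculation itself, the barrier in electronic energy above the separated molecules at ωB97M-V/def2-TZVP//B3LYP-D3(BJ)/def2-SVP in the gas phase of the trifluoromethyl member lies 10.9 kcal/mol below that of the methyl member.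

Attention now turns to the two transition states. By bond order is meant the Wiberg bond order in the IAO basis, by charge the IAO charge, at B3LYP-D3(BJ)/def2-SVP. The next thing to ask about is C3-C5, which forms at the atom that carries the group. The two members are about the same in the C3-C5 distance, the charge on C3, the charge on C8 and the charge on O2, all at the transition state. The other new bond is C8-O2, which forms at O2, the atom bonded to C5. In the optimised structures, C8-O2 at the transition state of the methyl member, 2.11 Å, is shorter than that bond at the transition state of the trifluoromethyl member, 2.22 Å. Back at the carbonyl carbon, the charge on C5 at the transition state of the methyl member, 0.16 e, is more positive than that at the transition state of the trifluoromethyl member, 0.11 e.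

Within the methyl member, C3-C5 is further along than C8-O2 at the transition state of the methyl member. At the transition state of the trifluoromethyl member, C8-O2 is less advanced than C3-C5. As for position along the path, the transition state of the methyl member is central, and the transition state of the trifluoromethyl member is early.

The step ends at the bridged products, `C[C@]12C=C[C@H](C1)[C@H](C(F)(F)F)O2` and `C[C@@H]1O[C@@]2(C)C=C[C@@H]1C2`. Between the two sides of each reaction, the reaction energy in electronic energy between the separate, relaxed molecules of the two sides at ωB97M-V/def2-TZVP//B3LYP-D3(BJ)/def2-SVP in the gas phase for the trifluoromethyl member, -23.3 kcal/mol, is lower than that for the methyl member, -13.0 kcal/mol.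

Does the C8-O2 distance at the transition state go along with the barrier in this pair?

In this pair the lower barrier in electronic energy above the separated molecules at ωB97M-V/def2-TZVP//B3LYP-D3(BJ)/def2-SVP in the gas phase goes with the longer C8-O2 distance at the transition state.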